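Shown `FC(F)c1ccc([C:6]#[N+:8][S-:5])cc1.N#C[C:9]#[C:2]C#N>>N#C[c:9]1[c:6](-c2ccc(C(F)F)cc2)[n:8][s:5][c:2]1C#N`, the forecaster thought the nitrile sulfide electron-rich and the alkyne electron-poor. The step drawn here, read from left to right, is a 1,3-dipolar cycloaddition of a nitrile sulfide to an alkyne. Partner A is `FC(F)c1ccc([C:6]#[N+:8][S-:5])cc1`, which bears S5, C6 and N8, and partner B is `N#C[C:9]#[C:2]C#N`, which bears C2 and C9. In the drawing, C6 carries the aryl ring with its difluoromethyl group, and C9 and C2 each carry a cyano group. Two new bonds must form, C6-C9 and S5-C2. The product is drawn as a five-membered ring.

The forecaster reasoned that the two cyano groups would drain electron density from C9 and C2 and lower the empty orbital of the alkyne. Such a partner should meet the dipole with a good orbital match, and the barrier should stay small on that account. It judged that the distant difluoromethyl group would shift the barrier only slightly. The forecaster expected the two new bonds to form unevenly. It reasoned that bonding between two carbons would normally be more advanced than bonding to a large, soft sulfur and that the long covalent radius of sulfur would inflate the distance. C6-C9 should therefore be the shorter forming bond, while S5-C2 should be the longer. The forecaster concluded that a small barrier and a strongly exothermic ring closure would give an early transition state that should resemble the reactants.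

The calculation can now be taken up one quantity at a time. What follows is electronic energy at ωB97M-V/def2-TZVP on geometries from B3LYP-D3(BJ)/def2-SVP in the gas phase wherever nothing else is named, with each barrier counted from the separated molecules. Across the whole step the calculation sets a reaction energy of -88.5 kcal/mol in electronic energy between the separate, relaxed molecules of the two sides at ωB97M-V/def2-TZVP//B3LYP-D3(BJ)/def2-SVP in the gas phase. Between the two ends stands a saddle point with a single imaginary frequency of 313i cm-1. The climb to it is a 3.4 kcal/mol barrier in electronic energy above the separated molecules at ωB97M-V/def2-TZVP//B3LYP-D3(BJ)/def2-SVP in the gas phase. The blind forecast of 10.0 kcal/mol for the barrier in electronic energy above the separated molecules at ωB97M-V/def2-TZVP//B3LYP-D3(BJ)/def2-SVP in the gas phase was 6.6 kcal/mol too high.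

Two energies describe that saddle point in parts. Deforming the partners is the cost on one side: the electronic distortion energy of partner A at B3LYP-D3(BJ)/def2-SVP in the gas phase, 10.9 kcal/mol, is smaller than that of partner B, 12.7 kcal/mol. On the other side stands an electronic interaction energy of -21.9 kcal/mol between the two distorted partners at the transition state at B3LYP-D3(BJ)/def2-SVP in the gas phase. For the separated partners, the gap from the HOMO of partner B to the LUMO of partner A at B3LYP-D3(BJ)/def2-SVP, 6.8 eV, is larger than the gap from the HOMO of partner A to the LUMO of partner B at B3LYP-D3(BJ)/def2-SVP, 2.6 eV.

Turning to geometry, the optimised structure has C6-C9 at 2.43 Å at the transition state. The forecast of 2.22 Å for C6-C9 was 0.21 Å too short. On the sulfur side the structure has S5-C2 at 2.49 Å. The forecast of 2.55 Å for S5-C2 was 0.06 Å too long, which counts as a hit. The finished ring has C6-C9 at 1.45 Å at the product end of the path and S5-C2 at 1.73 Å.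

For the state of the bonds and atoms along the way, note that the bond orders are of Wiberg's kind, in the IAO basis and the charges are IAO charges, at B3LYP-D3(BJ)/def2-SVP. S5 carries a charge of -0.06 e on S5 at the reactant end of the path and then a charge of 0.15 e on S5 at the transition state. C9 carries a charge of -0.02 e on C9 at the reactant end of the path and then a charge of -0.09 e on C9 at the transition state. Along the path the bonds change in one stage, and along the path S5-C2 and C6-C9 change together. At the saddle point, the bond order of C6-C9 at the transition state, 0.19, is smaller than that of S5-C2, 0.31. The two bonds inside the partners stand at a C6-N8 bond order of 2.20 at the transition state and a C9-C2 bond order of 2.25. C6-C9 has made 15% of its change in bond order, and S5-C2 has made 25% of its change in bond order. By this measure, the forecaster's guess that C6-C9 would be the more advanced bond does not hold. On average the two forming bonds stand at 20% of their change in bond order. On the look of the saddle point, the blind forecast that the transition state would be early holds: the saddle point is early.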